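Study notes, one swapped group on a ring closure. Start from the drawing: `C[CH:8]=[N+:6]=[N-:4].C[C:3]#[C:1]C(F)F>>C[C@H:8]1[N:6]=[N:4][C:1](C(F)F)=[C:3]1C`. The diazo compound `C[CH:8]=[N+:6]=[N-:4]` has a methyl group and a hydrogen on C8, N6 in the middle and N4 at the far end. The alkyne `C[C:3]#[C:1]C(F)F` has a methyl group on C3 and the difluoromethyl group on C1. Two bonds form, C8-C3 and N4-C1. The product `C[C:3]1=[C:1](C(F)F)[N:4]=[N:6][C@@H:8]1C` has a five-membered ring made of C8, N6, N4, C1 and C3, with C3 and C1 joined by a double bond.

The one change is on the alkyne: the second member is `C[C:3]#[C:1]c1ncco1`, with an oxazol-2-yl group in place of the difluoromethyl group. That ring is joined through the carbon between its ring nitrogen and its ring oxygen. The varied group sits directly on C1, one of the two atoms of the new N4-C1 bond. The methyl groups on C3 and C8 stay as they were.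

From the structures, the forecaster reasoned that negative charge would gather at C1 as C8 bonds to C3. It reasoned that the group on C1 would have to stabilize that charge, so a stronger acceptor should give the lower barrier. The forecaster argued that the difluoromethyl group would pull through the sigma framework alone, with no pi system to spread the charge. The forecaster judged that the oxazol-2-yl ring would conjugate with the alkyne and would pass the charge into its carbon-nitrogen double bond. The forecaster concluded that conjugation should count for more than the pull of two fluorines. It expected the oxazol-2-yl member to have the lower barrier, by some margin.

The level is ωB97M-V/def2-TZVP//B3LYP-D3(BJ)/def2-SVP in the gas phase, the energies are given in electronic energy and a barrier is counted from the complex of the two partners, unless something else is named. The blind forecast that the oxazol-2-yl member would have the lower barrier does not hold: the barrier in electronic energy above the complex of the two partners at ωB97M-V/def2-TZVP//B3LYP-D3(BJ)/def2-SVP in the gas phase for the oxazol-2-yl member, 19.4 kcal/mol, is higher than that for the difluoromethyl member, 17.0 kcal/mol. On the size of the gap, the blind forecast of 2.0 kcal/mol for the gap by which the oxazol-2-yl member would lie below the other, both barriers taken in electronic energy above the complex of the two partners at ωB97M-V/def2-TZVP//B3LYP-D3(BJ)/def2-SVP in the gas phase, came out 4.4 kcal/mol too large. With the oxazol-2-yl ring on C1, the barrier in electronic energy above the complex of the two partners at ωB97M-V/def2-TZVP//B3LYP-D3(BJ)/def2-SVP in the gas phase of the oxazol-2-yl member lies 2.4 kcal/mol above that of the difluoromethyl member.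

Now the transition states. The changed group stands on C1, so the natural bond to ask about is N4-C1, and then its partner C8-C3. The bond orders are of Wiberg's kind, in the IAO basis, at B3LYP-D3(BJ)/def2-SVP. The transition state is early in both members. Both forming bonds can be taken in one go: the two members are about the same in the mean share of their change in bond order that the two forming bonds have made, the share of its change in bond order that C8-C3 has made and the share of its change in bond order that N4-C1 has made, all at the transition state. Next question: how evenly do the two bonds change? The synchronicity at the transition state of the oxazol-2-yl member, 0.73, is smaller than that at the transition state of the difluoromethyl member, 0.84.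

Then where the step ends. The difluoromethyl member comes to a reaction energy of -56.8 kcal/mol in electronic energy between the minima at the two ends of the path at ωB97M-V/def2-TZVP//B3LYP-D3(BJ)/def2-SVP in the gas phase for the difluoromethyl member. The oxazol-2-yl member comes to a reaction energy of -55.8 kcal/mol in electronic energy between the minima at the two ends of the path at ωB97M-V/def2-TZVP//B3LYP-D3(BJ)/def2-SVP in the gas phase for the oxazol-2-yl member.

One more pair to keep beside the barriers above. The difluoromethyl member shows a barrier of 15.5 kcal/mol in electronic energy above the complex of the two partners at B3LYP-D3(BJ)/def2-SVP in the gas phase for the difluoromethyl member. The oxazol-2-yl member shows a barrier of 18.5 kcal/mol in electronic energy above the complex of the two partners at B3LYP-D3(BJ)/def2-SVP in the gas phase for the oxazol-2-yl member.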